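`c1(N)cc2[c:5]([c:10](-[c:9]3[cH:3]ccc[c:7]3[Cl:4])[cH:2]1)[CH2:8]NC(N2c1c(cccc1Cl)Cl)=O`

A: The part that moves is the bond C9-C10, which joins two six-membered aromatic rings: `c1(N)cc2[c:5]([c:10](-[c:9]3[cH:3]ccc[c:7]3[Cl:4])[cH:2]1)[CH2:8]NC(N2c1c(cccc1Cl)Cl)=O`

B: No bond forms or breaks: this is the passage of two joined aromatic rings through one plane.

A: What flanks that bond?

B: Next to the axis, C7 bears a chlorine, C3 bears a hydrogen, C5 belongs to a fused ring and C2 bears a hydrogen. Further out, the ring of C10 carries an amino group and shares an edge with a six-membered cyclic urea. A methylene group in that urea ring sits on C5 and holds H8, and one urea nitrogen bears a phenyl ring with two chlorines.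

A: Where do our numbers come from?

B: The source of coordinates and energies is a neural network potential named OrbMol v2.

A: Which atoms meet as the rings go by each other?

B: Going through the plane brings C7 past C2 and C3 past C5.

A: How tight do those two edges get?

B: On the edge where C7 faces C2, the closest contact at the transition state is Cl4···H2 at 2.21 Å. Where C3 passes C5, the nearest approach is H3···H8 at 1.77 Å.

A: How far do the rings turn, and does the axis give way?

B: The angle between the two ring planes goes from about 75° in the first minimum to 6° at the transition state and to about 75° in the second minimum. In the first minimum C9-C10 is 1.49 Å, at the saddle point 1.52 Å, in the second minimum 1.49 Å.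

A: Does the angle at C10 open as well?

B: The angle C9-C10-C5 goes from 121° through 125° in the transition structure to 120°. The torsion angle C7-C9-C10-C5 measures 172° at the saddle point.

A: And how tall is the barrier?

B: The zero is the starting form, with gas-phase electronic energy, save where noted. The turn meets a 21.9 kcal/mol barrier in electronic energy and a free energy barrier of 23.5 kcal/mol at 298 K (low modes after Grimme). The path started from one initial conformer.

A: How do the two minima compare?

B: The end minus the start comes to 0.8 kcal/mol in electronic energy, and the two count as level.

A: Was the other passage followed too?

B: The passage with C7 facing C5 was not computed.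

A: And the two minima in free energy?

B: In free energy at 298 K the end lies at 0.4 kcal/mol against the start.

A: What stands behind these energies?

B: The potential was trained to match ωB97M-V with def2-TZVPD.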